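`COc1ccc([S@:3](=O)[O:2][C:4](C)(C)[C:9]#[CH:8])cc1`

Bonds to be made and broken: C8-S3 and C4-O2 are the pair to look for in `COc1ccc([S@:3](=O)[O:2][C:4](C)(C)[C:9]#[CH:8])cc1>>COc1ccc([S@@:3](=O)([CH:8]=[C:9]=[C:4](C)C)=[O:2])cc1`. As drawn, from left to right, this step is a [2,3] rearrangement of a propargyl sulfinate to an allenyl sulfone.

What is the molecule on the left? Its sulfur, S3, carries a para-methoxyphenyl group, a doubly bonded oxygen that bears no label, and the singly bonded O2. O2 links S3 to C4. C4 bears two methyl groups and the alkyne carbon C9, and C9 is triply bonded to C8, the end of the chain, which carries one hydrogen.

What is the molecule on the right? Here S3 is a sulfone sulfur, with the para-methoxyphenyl group, two doubly bonded oxygens and C8 as its neighbours. C8 carries its hydrogen and opens a chain of cumulated double bonds through C9 to C4, and C4 ends that chain with its two methyl groups.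

Which bonds are new and which are gone? C8-S3 is the new bond, and C4-O2 breaks. O2-S3 rises to a double bond. C9-C4 rises to a double bond. C8-C9, triple on the left, drops to a double bond.

What does this do to the neighbours of the reacting atoms? S3 goes from three bonded neighbours to four. C4 goes from four to three, all of them carbons. C8 goes from two to three. The left-hand drawing gives S3 a defined configuration, with three different groups attached. On the right, two of the groups on S3 are oxygens of the same kind, and the plain drawing of the sulfone marks no configuration.

Electronic energies in the gas phase are used throughout; a reaction energy is the difference between the reactant and the product, each at its lowest located minimum; the geometries come from B3LYP-D3(BJ)/def2-SVP and stay the same at both levels. From B3LYP/def2-SVP to B3LYP-D3(BJ)/def2-SVP this step's reaction energy goes from 0.6 kcal/mol to -2.5 kcal/mol; that is a shift of -3.1 kcal/mol; the reaction energy's sign turns between the two levels. For this class (78 counted steps), the median shift is -2.6 kcal/mol and eight of ten fall between -4.3 kcal/mol and -0.1 kcal/mol; among those counted, this step lies inside that span. For a further step in this class, take 2.6 kcal/mol off its reaction energy at B3LYP/def2-SVP to estimate the one at B3LYP-D3(BJ)/def2-SVP; the margin is 2.5 kcal/mol (how far the span above reaches from its median); such a margin covers the move from one level to the other and says nothing of the error left at the second. This step by the rule: 0.6 kcal/mol less 2.6 kcal/mol comes to -2.0 kcal/mol, where B3LYP-D3(BJ)/def2-SVP gives -2.5 kcal/mol; 0.5 kcal/mol apart, inside the margin. A basis as small as def2-SVP describes oxidised sulfur poorly. On the same geometries the more reliable ωB97M-V/def2-TZVP gives this step a reaction energy of -14.1 kcal/mol.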